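`Clc1ccc([C@@H:8]2[CH:5]=[CH:3][CH2:2][N:9]=[N:7]2)cc1>>Clc1ccc(/[CH:8]=[CH:5]\[CH:3]=[CH2:2])cc1.[N:9]#[N:7]`

`c1cc([C@@H:8]2[CH:5]=[CH:3][CH2:2][N:9]=[N:7]2)co1>>c1cc(/[CH:8]=[CH:5]\[CH:3]=[CH2:2])co1.[N:7]#[N:9]`

Taken from left to right as drawn, the one reaction is a retro-Diels-Alder loss of dinitrogen from a 3,6-dihydropyridazine to a diene and so is the other.

The 4-chlorophenyl member and the 3-furyl member both have on the left-hand side one molecule, a six-membered ring with two adjacent nitrogen atoms. Its ring atoms run C8, C5, C3, C2, N9, N7, and the bond from N7 back to C8 closes the ring. On the right-hand side of each reaction stand two molecules: an open-chain diene and dinitrogen. The ring is gone there, and the change in bonds is the same in both members. C8-N7 breaks and C2-N9 breaks, which leaves the two nitrogen atoms bonded to each other alone. N9-N7 is the triple bond of dinitrogen on the right-hand side. In the diene, C8-C5 and C3-C2 are double bonds, and C5-C3 is a single bond. The one group that is changed is the substituent on C8: a 4-chlorophenyl group in one member, a 3-furyl group in the other. On the left-hand side it stands on C8, an atom whose bond to N7 breaks, and so it sits directly on a reacting atom. On the right-hand side it stands on C8 at one end of the diene chain, and C2 is the methylene end at the other.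

The reaction energies compared come from the single level B3LYP-D3(BJ)/def2-SVP, for the gas phase; lower means more negative or less positive, and a lower member is named only where the two differ by more than 1.0 kcal/mol; either member's reaction energy is a difference between the separate, relaxed molecules of the two sides: right-hand side less left-hand side; the four numbers rest on the structures optimised at B3LYP-D3(BJ)/def2-SVP, on which the harmonic frequencies are computed at the same level; the conditions behind a free energy are an ideal gas at 1 atm for each molecule, and 298.15 K; one molecule ends as two in both reactions: translation and rotation are gained at the cost of vibration, a gain of entropy that the free energy counts and the electronic energy does not.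

The reaction energies in electronic energy are -35.0 kcal/mol (the 4-chlorophenyl member) and -36.5 kcal/mol (the 3-furyl member): the 3-furyl member is lower in reaction energy by 1.5 kcal/mol.

In free energy the reaction energy of the 4-chlorophenyl member is -49.9 kcal/mol and that of the 3-furyl member -51.3 kcal/mol: a difference of 1.4 kcal/mol, and the 3-furyl member lies lower.

Subtracting the 4-chlorophenyl member's reaction energy from the 3-furyl member's gives the energy of a formal exchange: the 3-furyl member's reaction forwards, the 4-chlorophenyl member's backwards.

As the kind of energy changes, the 4-chlorophenyl member's reaction energy shifts by -14.9 kcal/mol, the 3-furyl member's by -14.8 kcal/mol; with its sign, the difference is -1.5 kcal/mol before and -1.4 kcal/mol after the change, 0.1 kcal/mol apart.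

In this class, where 315 pairs of 253 reactions are counted, a reaction energy shifts by 14.8 kcal/mol in the median, a difference by 0.4 kcal/mol (sizes only); eight in ten differences change by 0.8 kcal/mol at most; a lower member can be named in electronic energy in 240 pairs: in free energy the same member is lower in 216, the other in none, and the call is too close in 24; this pair is part of that count.

If the pair is a new one of this class, the difference in electronic energy serves as the estimate in free energy, to within 0.8 kcal/mol eight times out of ten; of the 240 ranked pairs the ranking survives in 216; for a single reaction energy the median shift is 14.8 kcal/mol, two times the difference's 0.4 kcal/mol or more; the accuracy of the harmonic treatment is not what these counts test.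

This pair: a change of 0.1 kcal/mol in the difference, within the 0.8 kcal/mol that covers eight pairs in ten; and the 3-furyl member keeps the lower reaction energy from electronic energy to free energy.

How often such an estimate holds was counted on some computed cases of the class; for further cases it may hold less often.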